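Let us put the step on the board before anything else: `[CH:3]#[N+:4][CH2-:2].C[C:9](C)=[CH:5]Oc1ccccc1>>C[C:9]1(C)[CH:3]=[N:4][CH2:2][C@H:5]1Oc1ccccc1`. The forecaster thought at once about which end should meet which. It reasoned that the methylene carbon C2 should carry the excess electron density and that the nitrile carbon C3 should be the more electrophilic terminus, a ranking that is probably mistaken, since in a simple nitrile ylide the nitrile carbon is usually the nucleophilic end.

Now we read the drawing. C3 carries one hydrogen and is joined to N4, and N4 is joined to the methylene end, C2. On the other molecule, C5 carries one hydrogen and the phenoxy group through its oxygen, while C9 carries two methyl groups. C3-C9 and C2-C5 are the two bonds that form. The product is a five-membered ring holding a carbon-nitrogen double bond. The step drawn here, read from left to right, is a 1,3-dipolar cycloaddition of a nitrile ylide to an alkene. Partner A is `[CH:3]#[N+:4][CH2-:2]`, which bears C2, C3 and N4, and partner B is `C[C:9](C)=[CH:5]Oc1ccccc1`, which bears C5 and C9.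

Back to the forecaster's reasoning at the board. It reasoned that the phenoxy group should donate into the double bond, with C9 as the electron-rich end and C5 as the relatively electron-poor end. The forecaster concluded that C2 should pair with C5 and that this bond should be the short one. The forecaster reasoned that the two methyl groups on C9 and a weaker electronic match should keep C3-C9 long. For the height of the climb, the forecaster reasoned that such a ylide should react readily even with an unactivated alkene. It thought that the electronic mismatch and the methyl groups should still resist the approach. The forecaster judged that the barrier should reflect both influences. It also reasoned that a strongly exothermic closure should reach its transition state early, with both new bonds still long.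

We turn to the calculation and begin with the geometry of the saddle point. The optimised structure has C3-C9 measuring 2.33 Å at the transition state. The forecast of 2.60 Å for C3-C9 proved 0.27 Å too long. The other new bond appears as C2-C5 measuring 2.53 Å. The forecast of 2.15 Å for C2-C5 proved 0.38 Å too short. For scale, the finished ring has C3-C9 measuring 1.52 Å at the product end of the path and C2-C5 measuring 1.55 Å.

How far have the bonds come? Bond orders are Wiberg bond orders in the IAO basis and charges are IAO charges, at B3LYP-D3(BJ)/def2-SVP. The saddle point carries C3-C9 with a bond order of 0.26 at the transition state and C2-C5 with a bond order of 0.24. Inside the partners it carries C9-C5 with a bond order of 1.55 and N4-C2 with a bond order of 1.43. C3-C9 stands at 26% of its change in bond order, and C2-C5 stands at 25% of its change in bond order. The two forming bonds have made 25% of their change in bond order on average. As to the position of the saddle point, the blind forecast that the transition state would be early holds: the saddle point is early. C3-C9 and C2-C5 are about equally far along at the transition state, with a synchronicity of 0.97 at the transition state. Along the path the bonds change in one stage. Motion across the saddle belongs to a single imaginary frequency of 448i cm-1. In that mode, C3-C9 makes up 55% of the stretching of the two forming bonds in the imaginary mode, and C2-C5 makes up 45% of the stretching of the two forming bonds in the imaginary mode.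

What do the frontier orbitals of the separate partners offer? Partner A has the HOMO of partner A at -5.8 eV at B3LYP-D3(BJ)/def2-SVP and the LUMO of partner A at -0.5 eV at B3LYP-D3(BJ)/def2-SVP. Partner B has the HOMO of partner B at -5.9 eV at B3LYP-D3(BJ)/def2-SVP and the LUMO of partner B at -0.3 eV at B3LYP-D3(BJ)/def2-SVP. The gap from the HOMO of partner A to the LUMO of partner B at B3LYP-D3(BJ)/def2-SVP, 5.5 eV, and the gap from the HOMO of partner B to the LUMO of partner A at B3LYP-D3(BJ)/def2-SVP, 5.4 eV, are about the same. And the charge between the partners? Partner A has given up 0.07 e of charge at the transition state, and partner B has taken up 0.07 e of charge at the transition state.

Now we come to the energies. The level is ωB97M-V/def2-TZVP//B3LYP-D3(BJ)/def2-SVP in the gas phase, the energies are given in electronic energy and a barrier is counted from the separated molecules, unless something else is named. The whole closure carries a -73.9 kcal/mol reaction energy at ωB97M-V/def2-TZVP//B3LYP-D3(BJ)/def2-SVP in the gas phase, in electronic energy, between the separate, relaxed molecules of the two sides. Next we ask what the saddle point costs each partner. Partner A needs 12.6 kcal/mol of electronic energy to distort partner A into its transition-state shape at B3LYP-D3(BJ)/def2-SVP in the gas phase. Partner B needs 9.0 kcal/mol of electronic energy to distort partner B into its transition-state shape at B3LYP-D3(BJ)/def2-SVP in the gas phase. Against those two costs we write an electronic interaction energy of -12.8 kcal/mol between the two distorted partners at the transition state at B3LYP-D3(BJ)/def2-SVP in the gas phase. Two figures go on the board for the climb. The first is an 8.7 kcal/mol barrier at B3LYP-D3(BJ)/def2-SVP in the gas phase, in electronic energy, above the separated molecules. The second is a 12.2 kcal/mol barrier at ωB97M-V/def2-TZVP//B3LYP-D3(BJ)/def2-SVP in the gas phase, in electronic energy, above the separated molecules, and the blind forecast of 13.0 kcal/mol for the barrier in electronic energy above the separated molecules at ωB97M-V/def2-TZVP//B3LYP-D3(BJ)/def2-SVP in the gas phase proved 0.8 kcal/mol too high, which counts as a hit.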